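Question: for the step `CO[C@:1]12C(C)(C)[C@H](OC(C)=O)[C@H:9]([N:2]=[N:8]1)[N:7]=[N:6]2>>CO[C:1]1=[N:8][N:2]=[CH:9][C@@H](OC(C)=O)C1(C)C.[N:7]#[N:6]`, how high is the barrier at each of several levels of theory, and how far does the number differ from level to level?

The bonds to break are C1-N6 and N7-C9, and the drawn product holds no bond between atoms that were unbonded in the reactant. In the reactant, C1 carries the methoxy group and C9 a hydrogen. These two bridgehead atoms are linked by three bridges: N6 and N7, N8 and N2, and a pair of carbons. The carbon on C1 bears two methyl groups; the carbon on C9 bears the acetoxy group and a hydrogen. Once N6 and N7 have left as dinitrogen, C1, N8, N2, C9 and those two carbons remain as a six-membered ring. In that ring C1-N8 rises to a double bond, C9-N2 rises to a double bond, and N2-N8 drops to a single bond. The double bond of the departing bridge, N6-N7, ends as the triple bond of dinitrogen.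

As drawn, from left to right, this step is a retro-Diels-Alder loss of dinitrogen from the bridged adduct of an azine and an alkene or allene.

How high does the saddle point lie above the reactant, and how much energy separates the two sides? The saddle point and the minima on both sides were optimised at B3LYP-D3(BJ)/def2-SVP in the gas phase, and every other level below is a single point on those structures.

Unless something else is named, barriers are counted from the reactant at its lowest located minimum and given in electronic energy, in the gas phase, at B3LYP-D3(BJ)/def2-SVP. The climb to the saddle point comes to a 6.3 kcal/mol barrier at B3LYP-D3(BJ)/def2-SVP in the gas phase, in electronic energy, above the reactant at its lowest located minimum. The two sides of the equation are separated by a -40.3 kcal/mol reaction energy at B3LYP-D3(BJ)/def2-SVP in the gas phase, in electronic energy, between the separate, relaxed molecules of the two sides.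

The first single-point level to take up is B3LYP/def2-SVP. The climb now reads as a 6.0 kcal/mol barrier at B3LYP/def2-SVP//B3LYP-D3(BJ)/def2-SVP in the gas phase, in electronic energy, above the reactant at its lowest located minimum. Set beside it, the step has a -46.8 kcal/mol reaction energy at B3LYP/def2-SVP//B3LYP-D3(BJ)/def2-SVP in the gas phase, in electronic energy, between the separate, relaxed molecules of the two sides. Set against B3LYP-D3(BJ)/def2-SVP, B3LYP/def2-SVP//B3LYP-D3(BJ)/def2-SVP moves the barrier, counted from the reactant at its lowest located minimum, by 0.3 kcal/mol: the two values count as about the same; both barriers are in electronic energy in the gas phase.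

A change of basis set alone leads to B3LYP-D3(BJ)/def2-TZVP. For the same saddle point the calculation finds a 5.4 kcal/mol barrier at B3LYP-D3(BJ)/def2-TZVP//B3LYP-D3(BJ)/def2-SVP in the gas phase, in electronic energy, above the reactant at its lowest located minimum. The two sides then stand at a -46.2 kcal/mol reaction energy at B3LYP-D3(BJ)/def2-TZVP//B3LYP-D3(BJ)/def2-SVP in the gas phase, in electronic energy, between the separate, relaxed molecules of the two sides. Set against B3LYP-D3(BJ)/def2-SVP, B3LYP-D3(BJ)/def2-TZVP//B3LYP-D3(BJ)/def2-SVP moves the barrier, counted from the reactant at its lowest located minimum, by 0.9 kcal/mol: the two values count as about the same; both barriers are in electronic energy in the gas phase.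

What of a change of functional? The next level is PBE0-D3(BJ)/def2-SVP. The saddle point here carries a 9.2 kcal/mol barrier at PBE0-D3(BJ)/def2-SVP//B3LYP-D3(BJ)/def2-SVP in the gas phase, in electronic energy, above the reactant at its lowest located minimum. The step as a whole comes out with a -32.5 kcal/mol reaction energy at PBE0-D3(BJ)/def2-SVP//B3LYP-D3(BJ)/def2-SVP in the gas phase, in electronic energy, between the separate, relaxed molecules of the two sides. Set against B3LYP-D3(BJ)/def2-SVP, PBE0-D3(BJ)/def2-SVP//B3LYP-D3(BJ)/def2-SVP raises the barrier, counted from the reactant at its lowest located minimum, by 2.9 kcal/mol; both barriers are in electronic energy in the gas phase.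

The remaining level is PBE0-D3(BJ)/def2-TZVP. Its climb is an 8.6 kcal/mol barrier at PBE0-D3(BJ)/def2-TZVP//B3LYP-D3(BJ)/def2-SVP in the gas phase, in electronic energy, above the reactant at its lowest located minimum. Between reactant and products stands a -36.4 kcal/mol reaction energy at PBE0-D3(BJ)/def2-TZVP//B3LYP-D3(BJ)/def2-SVP in the gas phase, in electronic energy, between the separate, relaxed molecules of the two sides. Set against B3LYP-D3(BJ)/def2-SVP, PBE0-D3(BJ)/def2-TZVP//B3LYP-D3(BJ)/def2-SVP raises the barrier, counted from the reactant at its lowest located minimum, by 2.3 kcal/mol; both barriers are in electronic energy in the gas phase.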